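The starting material `[CH2:2]=[CH:8][O:4][CH2:6][C:1]#[C:3]CCC` is a vinyl ether whose oxygen O4 carries a methylene group, C6, and that methylene is attached directly to an alkyne. The near alkyne carbon is C1. The far one, C3, bears a propyl chain. On the other side of O4 sits the vinyl group, with C8 bonded to oxygen and C2 as the free methylene end. With labels the whole change is `CCC[C:3]#[C:1][CH2:6][O:4][CH:8]=[CH2:2]>>CCC[C:3]([CH2:2][CH:8]=[O:4])=[C:1]=[CH2:6]`.

Reading the product `[CH2:6]=[C:1]=[C:3]([CH2:2][CH:8]=[O:4])CCC` against the ether shows what has to happen. C2-C3 forms, so the vinyl end becomes attached to the carbon that carries the propyl chain. O4-C6 breaks, which frees C6 as the terminal methylene of an allene. C8-O4 rises to a double bond and becomes the aldehyde carbonyl, and C6-C1 rises to a double bond as well. C2-C8 drops to a single bond. The alkyne C1-C3 is left as the other double bond of the allene. The atoms C2, C8, O4, C6, C1 and C3 make up a ring of six atoms at the transition state.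

From the structures alone, the forecaster reasoned that such a cyclic shift of electrons leaves no room for an intermediate, so it expected a single passage over one transition state. The forecaster thought the climb would cost something for loosening the carbon-oxygen single bond and for bringing the vinyl end within reach of the alkyne carbon. It reasoned that the new carbonyl would give part of this back, and that the linear alkyne carbons should be a less willing partner than an alkene. The forecaster argued that the oxygen lone pair would steady a partial positive character at C6, which is mistaken, since O4 is the atom leaving C6 and it is the alkyne that can spread such a charge; on that faulty premise, bond breaking was expected to run ahead of bond making. It reasoned that the gain from the carbonyl would balance the cost of bending the alkyne, so the transition state should sit midway.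

Now the path itself, with two conventions stated at the outset: the level is B3LYP-D3(BJ)/def2-SVP in the gas phase and the energies are given in electronic energy, unless something else is named; a barrier is counted from the minimum at the reactant end of the path. Likewise, bond orders are Wiberg bond orders in the IAO basis.

The place to look at the reactant end is the gap between the vinyl methylene and the propyl-bearing carbon, next to the ether bond: at 2% of the stretch of the path in which the bonds change the electronic energy at B3LYP-D3(BJ)/def2-SVP in the gas phase is 15.3 kcal/mol above the minimum at the reactant end of the path, with C2-C3 at 2.64 Å (bond order 0.04), O4-C6 at 1.46 Å (0.88).

How high is the top of the path? The computed profile shows a barrier of 27.1 kcal/mol in electronic energy above the minimum at the reactant end of the path at B3LYP-D3(BJ)/def2-SVP in the gas phase. On the same geometries the second method returns a barrier of 31.4 kcal/mol in electronic energy above the minimum at the reactant end of the path at ωB97M-V/def2-TZVP//B3LYP-D3(BJ)/def2-SVP in the gas phase. On the height, the blind forecast of 30.0 kcal/mol for the barrier in electronic energy above the minimum at the reactant end of the path at B3LYP-D3(BJ)/def2-SVP in the gas phase lies 2.9 kcal/mol over the calculated value.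

Where along the bond changes does that top sit? The transition state lies at 41% of the stretch of the path in which the bonds change. The blind forecast that the transition state would be central does not hold: judged by how far the bond changes have come, the transition state is early.

Do any bond changes come in separate episodes? As to the shape of the path, the forecast that the path would run in one stage holds: along the path the bonds change in one stage.

Which of the two single bonds moves ahead of the other? Concerning the sequence, the forecast that O4-C6 would change before C2-C3 along the path stays open: the calculation does not settle it.

What remains is the product end, where the same two atom pairs are worth a final look: at 97% of the stretch of the path in which the bonds change the electronic energy at B3LYP-D3(BJ)/def2-SVP in the gas phase is 4.4 kcal/mol below the minimum at the reactant end of the path, with C2-C3 at 1.58 Å (bond order 0.92), O4-C6 at 2.41 Å (0.04).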